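Fluoro member: `O=[C:2]=[CH:5]F.COC(=O)OC[CH:4]=[O:9]>>COC(=O)OC[C@H:4]1[C@H:5](F)[C:2](=O)[O:9]1`

Methylthio member: `CS[CH:5]=[C:2]=O.COC(=O)OC[CH:4]=[O:9]>>COC(=O)OC[C@@H:4]1[C@@H:5](SC)[C:2](=O)[O:9]1`

As drawn, from left to right, either reaction is a [2+2] cycloaddition of a ketene with a carbonyl compound to a beta-lactone.

Same in both: the carbonyl partner is an aldehyde, `COC(=O)OC[CH:4]=[O:9]`. Its C4 carries one hydrogen and is double-bonded to O9. C4 also hangs on a methylene carbon, and that carbon's oxygen belongs to a methyl carbonate group. The other partner is a ketene in each case: C2 is double-bonded to its own oxygen and to C5, and C5 carries one hydrogen plus the group that varies.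

Bond changes, same for both members: C5-C4 forms and C2-O9 forms. Nothing breaks outright as drawn. C5-C2 drops to a single bond, and C4-O9 drops to a single bond.

The one thing changed is the group on C5. That puts it directly on a reacting atom, an end of the new C5-C4 bond. It is a fluorine atom in the fluoro member and a methylthio group, bound through sulfur, in the methylthio member.

Products: each holds a four-membered ring of three carbons and one oxygen. In that ring, C2 keeps its exocyclic carbonyl oxygen, C5 bears the varied group, and C4 bears the side chain with the carbonate.

The two barriers have one kind of zero: the separated molecules; the kind of energy and the medium stay the same throughout: electronic energy, in the gas phase; a gap is called only where it is larger than 1.0 kcal/mol; one set of geometries, from B3LYP-D3(BJ)/def2-SVP, serves both levels.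

At B3LYP-D3(BJ)/def2-SVP the barrier is 7.6 kcal/mol for the fluoro member and 14.7 kcal/mol for the methylthio member; between the two lies a gap of 7.1 kcal/mol, the fluoro member being the lower.

At ωB97M-V/def2-TZVP the calculation gives 12.1 kcal/mol for the fluoro member and 22.6 kcal/mol for the methylthio member, a gap of 10.5 kcal/mol with the fluoro member as the lower.

The change from B3LYP-D3(BJ)/def2-SVP to ωB97M-V/def2-TZVP moves the fluoro member's barrier by +4.5 kcal/mol and the methylthio member's by +7.9 kcal/mol; the gap between the two, counted as the methylthio member's barrier less the fluoro member's, changes from +7.1 kcal/mol to +10.5 kcal/mol, by 3.4 kcal/mol.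

Over 461 counted pairs, made of 357 reactions of this class, a gap moves by 0.7 kcal/mol in the median where a barrier moves by 4.7 kcal/mol (sizes alone), and by 1.5 kcal/mol or less in eight pairs of ten; the order that is called at B3LYP-D3(BJ)/def2-SVP, in 338 pairs, stands at ωB97M-V/def2-TZVP in 306, is turned round in 4 and is too close to call in 28; this pair is among those counted.

Where a further pair of the class comes in, take the gap at B3LYP-D3(BJ)/def2-SVP as the estimate of the gap at ωB97M-V/def2-TZVP, usually to within 1.5 kcal/mol; a single barrier is another matter: its median move, 4.7 kcal/mol, is at least twice the gap's, 0.7 kcal/mol; these numbers are on the change of level alone, not on how true either level is.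

For this pair the gap's move is 3.4 kcal/mol: beyond the 1.5 kcal/mol of eight in ten; and the order stands: the lower barrier is the fluoro member's at B3LYP-D3(BJ)/def2-SVP and at ωB97M-V/def2-TZVP.

How often such an estimate holds was counted on some computed cases of the class; for further cases it may hold less often.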